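We begin with the bonds that form and break, and we put the whole step on the board: `O=S(=O)(C[C:4](c1ccccc1)=[O:3])N1CCOCC1.[RuH2:5]<-1<-2(<-[NH:1](CC[P]2(C(C)C)C(C)C)CC[P]1(C(C)C)C(C)C)<-[C-]#[O+]>>O=S(=O)(C[C@@H:4](c1ccccc1)[O-:3])N1CCOCC1.[RuH+:5]<-1<-2(<-[C-]#[O+])<-[P](C(C)C)(CC[NH:1]1CC[P]2(C(C)C)C(C)C)C(C)C`

By the drawing, C4-H5 forms, and Ru5-H5 breaks. In kind, the step is a hydride transfer from ruthenium to a carbonyl carbon, which gives an ion pair. At the start Ru5 carries carbon monoxide and an amine pincer with two diisopropylphosphino arms. On the same metal we read a further hydride, and H1 sits on N1. The acceptor is an aryl ketone, with O3 on C4 and, on the methylene beside C4, a sulfonyl group bearing a morpholine ring. The coordinates and energies stem from a neural network potential, OrbMol v2. At the start the two drawn molecules make up a single complex. This is a single step of the cycle, from a complex taken as formed. With that on the board, we turn to the forecast for this step.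

The forecaster had the structures, the type of step, the method and a remark on the start, and no number. The forecaster judged that the phosphino arms, the amine N1 and the other hydride all pushed density onto Ru5, leaving the Ru5-H5 bond long and easily given up, with carbon monoxide withdrawing some density without cancelling this. It reasoned that the sulfonyl-bearing methylene made C4 more electrophilic than in a plain aryl ketone, while breaking the phenyl conjugation cost a little. It expected H1 to hydrogen bond to O3 as charge built there, guiding an outer-sphere approach and stabilising the developing alkoxide, perhaps with a secondary contact from the sulfonyl oxygens. It judged the penalty for separating charge in the gas phase to be modest, as the pair stayed tightly bound, while weak stabilisation of the vacated metal site kept the barrier from being tiny. It then added the hold of the hydrogen-bonded first minimum to the barrier. It took the ion pair to lie uphill or near level, and reasoned that the saddle point came moderately late, with C4-H5 still long and Ru5-H5 stretched only a little.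

OrbMol v2 imitates ωB97M-V/def2-TZVPD, and a small network trained at this level on like steps corrected its electronic energies. Zero-point energy is left out of the electronic energies, while a hydrogen moves in this step. Energies are gas-phase electronic energy, counted from the first minimum. We find a 4.5 kcal/mol barrier for this step. The barrier is counted from a single arrangement and conformer of the partners, and a lower one may exist. The forecast of 10.0 kcal/mol for the barrier ended up 5.5 kcal/mol too high. Where does the step land on the energy scale? The end lies at -0.3 kcal/mol against the start, which counts as level. How far has the hydride come at the top? At the saddle point C4-H5 stands at 1.64 Å, and for C4-H5 in the transition state the forecast stood at 1.62 Å, 0.02 Å too short. And the metal's grip on it? Ru5-H5 is 1.78 Å at the saddle, and the guess of 1.84 Å for Ru5-H5 at the saddle point was 0.06 Å too long. What does the carbonyl oxygen have to hold on to? O3···H1 measures 1.75 Å at the saddle point, and N1-H1 stands at 1.03 Å in the transition state. What about the rest of the frame? At the saddle point O3-C4 stands at 1.25 Å, and Ru5-N1 comes to 2.18 Å at the saddle. And the line of approach? The angle Ru5-H5-C4 measures 147° at the saddle point, and the angle N1-H1-O3 measures 163° at the transition state. Where does it all settle? The step ends at an ion pair, in which O3 is held by H1 on N1. At the end H5 still bridges to Ru5, though the drawing shows no bond. Bond lengths at the start and the end are left out, as too few were checked.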